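Take the first reaction as drawn, `C[C:8](=O)[N:1](C)O[CH:2]=[O:7]>>C[C:8](=O)[O:7][CH:2]1O[N:1]1C`, and beside it the second reaction as drawn, `C1C[C@H:3]([CH:10]=[O:6])O1>>C1C[C@@:3]2(O1)[O:6][CH2:10]2`. Read each from left to right and keep an eye on the named atoms: they are the atoms whose bonds change.

Start with the first reaction. What goes in? At its centre stands a nitrogen, N1, which carries three groups: a methyl group, an acetyl group bound through its carbonyl carbon C8, and an oxygen without a label. That oxygen carries a formyl group, whose carbon is C2 and whose carbonyl oxygen is O7. The hydrogens sit on C2 and on the two methyl groups, one of them on N1 and the other in the acetyl group. There is no ring anywhere in this molecule, and no formal charge.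

Now follow the atoms. N1-C8 breaks, which takes the acetyl group off the nitrogen, and the amide link is lost. C8-O7 forms, which puts the acetyl group on the formyl oxygen. N1-C2 forms, and C2-O7 drops to a single bond. The carbonyl of the acetyl group is drawn double on both sides, and both methyl groups stay where they were. The bond from N1 to the unlabelled oxygen and the bond from that oxygen to C2 also stand in both drawings; they become two sides of a new ring of three atoms, made of N1, C2 and the unlabelled oxygen. What is there at the end that was missing at the start is that ring, with the methyl group still on N1 and an ester group on C2, joined through O7. At the saddle point the reacting atoms form a ring of four atoms: walk round it and you meet N1, C2, O7 and C8 in turn.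

The level is ωB97M-V/def2-TZVP on geometries from B3LYP-D3(BJ)/def2-SVP in the gas phase throughout; each barrier is counted from the minimum at the reactant end of the path. Temperature 298.15 K; zero-point and thermal terms from a frequency calculation at B3LYP-D3(BJ)/def2-SVP. For the first reaction, in kcal/mol: 58.6 in electronic energy, 57.2 with zero-point energy, 56.6 as an enthalpy, 58.2 as a free energy (harmonic, 1 atm), 58.0 as a free energy (low modes after Grimme, 1 M).

Now look at the second reaction. What goes in? A ring of four atoms, made of three carbons and an oxygen. C3 is the ring carbon bonded to that oxygen, and it bears two things outside the ring: the hydrogen H3 and a formyl group, with C10 as the formyl carbon and O6 as its oxygen. The other hydrogens sit on the two ring methylene groups and on C10.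

C3-H3 breaks and C10-H3 forms, which carries H3 from the ring carbon over to the formyl carbon. O6-C3 forms, and O6-C10 drops to a single bond. The bond between the ring carbon and the formyl carbon stands in both drawings. At the end C3 bears no hydrogen and belongs to two rings: the ring of four atoms from the start and a new ring of three atoms, made of C3, C10 and O6. C10 has become a methylene group, with the former H3 beside the hydrogen it carried from the start. At the saddle point the reacting atoms form a ring of four atoms, with C3, H3, C10 and O6 in turn.

Set the two drawings next to each other. In both, two bonds form, one bond breaks and the carbon-oxygen double bond of a formyl group drops to a single bond. In both, a ring of three atoms with an oxygen in it closes. The differences are just as plain to read. In the first reaction an acetyl group travels, and in the second reaction a hydrogen travels. The new ring of the first reaction holds a nitrogen, a carbon and the oxygen that joined nitrogen to formyl group at the start; the new ring of the second reaction holds two carbons and the former formyl oxygen.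

The second reaction's barrier in kcal/mol: electronic energy 61.4; with zero-point energy 58.3; enthalpy 58.1; free energy (harmonic, 1 atm) 58.9; free energy (low modes after Grimme, 1 M) 58.6. Moving the standard state from 1 atm to 1 M leaves both free-energy barriers as they are: in each reaction one species goes in and one saddle point comes out. The low modes' treatment after Grimme moves the first reaction's barrier by -0.2 and the second's by -0.3 kcal/mol in the last step, apart from the standard state.

Look back at the travelling acetyl group and the travelling hydrogen: in the second reaction a hydrogen is among the atoms whose bonds form or break, in the first reaction none is; both start from one molecule and end as one; the two are paired because their electronic barriers lie within 5.0 kcal/mol, their heavy atoms within three, they share no molecule and are not of one class. In electronic energy the second reaction's barrier is the higher by 2.8 kcal/mol; in free energy (low modes after Grimme, 1 M) the two lie within 1.0 kcal/mol of each other: the gap has closed to within that mark. Step by step, the first reaction's barrier less the second's changes by +1.7 with zero-point energy, by -0.4 on the way to enthalpy, by +0.8 on the way to free energy and by +0.1 kcal/mol in the last step: together +2.2 kcal/mol, from -2.8 kcal/mol in electronic energy to -0.6 kcal/mol in free energy (low modes after Grimme, 1 M); a plus raises the first reaction's barrier against the second's. No other step moves the gap as far as zero-point energy does; in 74 of every 100 pairs of this kind (a hydrogen at the changing bonds in one reaction alone; both from one molecule to one) chosen as this one is, computed alike, in which one step leads at all, the same step leads. Zero-point energy shifts the second reaction's barrier by -3.1 and the first reaction's by -1.4 kcal/mol; the lower of the two steps is the second reaction's.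

C3-H3 joins H3 to the ring carbon that carries the formyl group and is bonded to the ring oxygen. Before anything changes the first reaction has seven bonds to hydrogen as drawn, the second six. The first reaction has seven modes above 2,500 cm-1 in the reactant and seven at the saddle point; the second has six and five; in both the first count equals the number of bonds to hydrogen atoms; the second reaction has one such mode fewer at its saddle point and one bond to hydrogen that breaks, C3-H3; the first reaction has none fewer and none that breaks. Of the two zero-point steps the modes above 2,500 cm-1 give +0.1 in the first reaction and -4.3 kcal/mol in the second, the lower in the second reaction; all other modes together give -1.5 in the first and +1.2 kcal/mol in the second. The zero-point step is the lower where a hydrogen is among the atoms whose bonds form or break, as in 79 of 100 pairs of this kind; here every pair of the kind is counted, whichever step leads, and only the two zero-point steps are compared. In the second reaction one stretch of a bond to hydrogen, a mode above 2,500 cm-1, is there in the reactant and not at the saddle point: that of the bond that breaks; its zero-point energy comes off the barrier; of the gap of 4.4 kcal/mol that the modes above 2,500 cm-1 put between the two zero-point steps, all other modes together close 2.7 kcal/mol again.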